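Two reactions for my notes: the 2-furyl member, `C[Si:4](C)(C)[C@@H:8]1[CH:7]=[CH:9][CH:2]=[C:5]1c1ccco1>>C[Si:4](C)(C)[C:5]1(c2ccco2)[CH:8]=[CH:7][CH:9]=[CH:2]1`, and the cyclopropyl member, `C[Si:4](C)(C)[C@@H:8]1[CH:7]=[CH:9][CH:2]=[C:5]1C1CC1>>C[Si:4](C)(C)[C:5]1(C2CC2)[CH:8]=[CH:7][CH:9]=[CH:2]1`. The two reactions shown share their class: either one, taken from left to right as drawn, is a [1,5]-sigmatropic shift of a silyl group around a cyclopentadiene ring.

One group is swapped between the two, and that is the whole change: the 2-furyl member has a 2-furyl ring on C5, and the cyclopropyl member has a cyclopropyl ring there. Left-hand side of both members: a five-membered carbon ring whose C8 carries the trimethylsilyl group through Si4 and also a hydrogen, with C5 as a ring neighbour of C8, and with double bonds at C9-C7 and C5-C2. Right-hand side of both members: the trimethylsilyl group and the varied group share C5, and the ring double bonds have new positions. Told once for both: Si4-C5 forms, and Si4-C8 breaks. In the ring, C8-C7 rises to a double bond and C2-C9 rises to a double bond, while C5-C2 drops to a single bond and C9-C7 drops to a single bond. Position of the varied group: on the left-hand side it stands on C5, an atom whose bonds change, next to C8, the silicon-bearing carbon. On the right-hand side it stands on C5 as well, the carbon that now bears Si4.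

Lower means further towards the negative; at 1.0 kcal/mol or less apart, two reaction energies are too close to call; a reaction energy is, for both members, the difference between the reactant and the product, each at its lowest located minimum, left-hand side subtracted from right-hand side; structures are not part of the comparison: reactants and products are the gas-phase ones in both media; only the medium changes; the reaction energies stay electronic and at B3LYP-D3(BJ)/def2-SVP. In the gas phase, 7.5 kcal/mol is computed as the reaction energy of the 2-furyl member, 4.5 kcal/mol as that of the cyclopropyl member, so that the cyclopropyl member lies 3.0 kcal/mol lower. The 2-furyl member's reaction energy in a conductor-like polarizable continuum model of toluene amounts to 7.6 kcal/mol, the cyclopropyl member's to 4.7 kcal/mol: the cyclopropyl member is lower in reaction energy by 2.9 kcal/mol. On paper, the cyclopropyl member's reaction forwards and the 2-furyl member's backwards add up to an exchange, whose energy is the cyclopropyl member's reaction energy less the 2-furyl member's. Between the gas phase and the conductor-like model of toluene the shifts in reaction energy are +0.1 kcal/mol for the 2-furyl member, +0.2 kcal/mol for the cyclopropyl member; the difference between the two changes by 0.1 kcal/mol, from -3.0 kcal/mol to -2.9 kcal/mol. Within the class (127 counted pairs from 106 reactions), signs aside, the median is 0.1 kcal/mol for a reaction energy's shift and 0.2 kcal/mol for a difference's change, and 0.3 kcal/mol bounds the change in eight pairs out of ten; 108 pairs can be ranked in the gas phase, and in the conductor-like model of toluene the ranking is unchanged in 105, reversed in none and lost, as too close, in 3; this pair was itself counted. For a pair of the class that was not counted, the difference in the gas phase serves as the estimate in the conductor-like model of toluene, to within 0.3 kcal/mol eight times out of ten; the ranking is kept in 105 of 108 ranked pairs; here the difference is no steadier than a single reaction energy, whose median shift is 0.1 kcal/mol against 0.2 kcal/mol; agreement between the two settings is counted; the accuracy of the continuum model is a separate matter. Held against that rule, this pair's difference changes by 0.1 kcal/mol, within the rule's 0.3 kcal/mol; the cyclopropyl member stays the lower member, in the gas phase and in the conductor-like model of toluene.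

How often such an estimate holds was counted on some computed cases of the class; for further cases it may hold less often.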